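`CCC[C:7]([N:6](C)[CH2:8][CH:3]=[CH2:4])=[CH2:2]`

Two bonds carry this step: C2-C4 forms and N6-C8 breaks. The starting material is `CCC[C:7]([N:6](C)[CH2:8][CH:3]=[CH2:4])=[CH2:2]`, an amine whose nitrogen N6 holds a methyl group, an allyl arm through C8, and the alkene carbon C7. In the product `CCC/[C:7](=[N:6]/C)[CH2:2][CH2:4][CH:3]=[CH2:8]` the allyl arm has left nitrogen and is attached to C2 through C4, its other end. The remaining changes can be read off the drawings. C7-N6 rises to a double bond, and C2-C7 drops to a single bond. In the allyl arm, C8-C3 rises to a double bond and C3-C4 drops to a single bond. The reacting atoms C2, C7, N6, C8, C3 and C4 form a ring of six at the transition state, and the optimised saddle point has it as a boat.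

How high is the climb to that saddle point? And when somebody quotes a barrier for it, which number is meant? Any answer needs a convention, and it is this one: energies are given in electronic energy at ωB97M-V/def2-TZVP//B3LYP-D3(BJ)/def2-SVP in the gas phase, unless something else is named, and a barrier is counted from the reactant at its lowest located minimum. On these terms the rearrangement has a barrier of 47.0 kcal/mol in electronic energy above the reactant at its lowest located minimum at ωB97M-V/def2-TZVP//B3LYP-D3(BJ)/def2-SVP in the gas phase.

What do other methods make of the very same geometries? Nothing about the structures is touched, only the energy is evaluated again: with the saddle point and the minima on both sides kept as optimised at B3LYP-D3(BJ)/def2-SVP, the barrier in electronic energy above the reactant at its lowest located minimum in the gas phase comes to 41.8 kcal/mol at B3LYP-D3(BJ)/def2-SVP, 46.5 kcal/mol at M06-2X/6-311+G(d,p), 43.0 kcal/mol at PBE0-D3(BJ)/def2-TZVP and 47.0 kcal/mol at ωB97M-V/def2-TZVP. Each of these belongs to one and the same saddle point.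

Two of the changes of method are also given as shifts against the method that supplied the geometry. As computed, in electronic energy in the gas phase, the change from B3LYP-D3(BJ)/def2-SVP to M06-2X/6-311+G(d,p)//B3LYP-D3(BJ)/def2-SVP raises the barrier, counted from the reactant at its lowest located minimum, by 4.7 kcal/mol. For the other one, in electronic energy in the gas phase, the change from B3LYP-D3(BJ)/def2-SVP to PBE0-D3(BJ)/def2-TZVP//B3LYP-D3(BJ)/def2-SVP raises the barrier, counted from the reactant at its lowest located minimum, by 1.2 kcal/mol.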